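Here is the reaction as drawn, so read it with me from the atoms outward: `Brc1ccc([NH2+:5][BH3-:4])cc1.C[C:9](C(F)(F)F)=[O:8]>>Brc1ccc([NH:5][BH2:4])cc1.C[C@H:9](C(F)(F)F)[OH:8]`. What sits on the nitrogen? N5 carries the aryl ring, whose bromine stands para to it, then B4, then two hydrogens, one of them named H5. What sits on the boron? B4 carries three hydrogens, one of them named H4, and its one other neighbour is N5. The drawing gives N5 a formal positive charge and B4 a formal negative one.

Now the second partner. It is a ketone: C9 carries O8 through a double bond, and it also bears a methyl group and a trifluoromethyl group.

Which hydrogens change places? Compare the two sides atom by atom. H5 stands on N5 on the left and on O8 on the right, so H5-N5 breaks and H5-O8 forms. H4 stands on B4 on the left and on C9 on the right, so B4-H4 breaks and H4-C9 forms. With a hydrogen on O8 and a hydrogen on C9, C9-O8 drops to a single bond, and the ketone has become an alcohol. What is left of the first partner? N5 keeps the aryl ring and one hydrogen, B4 keeps two hydrogens, and neither atom bears a formal charge any more. C9 now carries four different groups, and the alcohol is drawn with one configuration at that centre.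

How high is the saddle point between these two sides?

No structure was relaxed in a solvent: each number there rests on single points at the gas-phase geometries and is set against the gas phase; energies are electronic, at B3LYP-D3(BJ)/def2-SVP, the barrier counted from the complex of the two partners; 0.5 kcal/mol or less counts as about the same. The calculation finds a barrier of 6.6 kcal/mol in the gas phase for the transfer of H4 and H5. With the conductor-like model, acetonitrile raises the barrier by 2.0 kcal/mol; toluene raises it by 1.2 kcal/mol. With SMD, acetonitrile raises the barrier by 3.1 kcal/mol; toluene raises it by 1.3 kcal/mol. For acetonitrile SMD leaves the barrier 1.1 kcal/mol above the conductor-like model's, the larger of the two gaps between the models. The charges are IAO charges. The named atoms as drawn are the boron B4, the nitrogen N5, their hydrogens H4 and H5, the carbonyl carbon C9 and its oxygen O8; H5-N5 and B4-H4 break, H5-O8 and H4-C9 form, and C9-O8 drops to a single bond. The named atoms bear 0.12 e less charge, whatever its sign, at the transition state than at the reactant end of the path. In every 100 steps computed alike whose named atoms bear over 0.10 e less charge, signs aside, at the transition state, acetonitrile in the conductor-like model lowers the barrier in 31, raises it in 34 and leaves it about the same in 35: this step belongs to the 34 with the higher barrier; in SMD acetonitrile raises this step's barrier.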